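`[CH:2]#[N+:3][CH2-:4].C/[N:1]=[CH:8]/CCC#N`

Take the two bonds you have to make, C2-C8 and C4-N1, and find their atoms in the reaction as drawn: `[CH:2]#[N+:3][CH2-:4].C/[N:1]=[CH:8]/CCC#N>>C[N:1]1[CH2:4][N:3]=[CH:2][C@@H:8]1CCC#N`. The step drawn here, read from left to right, is a 1,3-dipolar cycloaddition of a nitrile ylide to an imine. What do you have on the left? Two molecules. The nitrile ylide is a chain of three heavy atoms: C2 carries one hydrogen and a triple bond to N3, N3 bears the formal plus charge, and C4 is a methylene end with the formal minus charge. The imine has its double bond between N1 and C8. N1 carries a methyl group, and C8 carries one hydrogen and a chain of two methylene groups ending in a cyano group. And on the right? You have one neutral molecule, a five-membered ring that you read round as N1, C4, N3, C2, C8. What is gone? C8-N1 drops to a single bond, the triple bond at C2 is drawn as a double bond to N3, and both formal charges have disappeared. No atom leaves. N1 now has three carbon neighbours, and C8 is a stereocentre, drawn as one configuration. One set of geometries, optimised at B3LYP-D3(BJ)/def2-SVP, serves both levels; all energies are electronic energies in the gas phase; a reaction energy is the difference between the separate, relaxed molecules of the two sides. This step's reaction energy is -60.3 kcal/mol at B3LYP-D3(BJ)/def2-SVP and -65.9 kcal/mol at ωB97M-V/def2-TZVP, a shift of -5.6 kcal/mol. Among the 45 steps counted for this class, shifts run from -5.6 kcal/mol to -3.9 kcal/mol in eight cases of ten, with a median of -4.8 kcal/mol; this step, one of those counted, lies at the lower end of that span. On a further step of the class, take 4.8 kcal/mol off its reaction energy at B3LYP-D3(BJ)/def2-SVP to estimate the one at ωB97M-V/def2-TZVP; the margin is 0.9 kcal/mol (how far the span above reaches from its median); that margin is on the change of level alone. Applied to this step, the rule turns -60.3 kcal/mol into -65.1 kcal/mol (less 4.8 kcal/mol); the calculation at ωB97M-V/def2-TZVP has -65.9 kcal/mol, 0.8 kcal/mol away, inside the margin.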